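`O=[C:6]=[CH:9]F.CC(C)(C)OC[CH:2]=[O:8]>>CC(C)(C)OC[C@H:2]1[C@@H:9](F)[C:6](=O)[O:8]1`

`O=[C:6]=[CH:9]Br.CC(C)(C)OC[CH:2]=[O:8]>>CC(C)(C)OC[C@@H:2]1[C@H:9](Br)[C:6](=O)[O:8]1`

The two reactions drawn here belong to one class: read from left to right, each is a [2+2] cycloaddition of a ketene with a carbonyl compound to a beta-lactone.

A single atom changes between the two drawings: the fluoro member has fluorine on C9 of the ketene, and the bromo member has bromine on that carbon. In each ketene, C6 is the central carbon, double-bonded to its oxygen and to C9, and C9 also holds one hydrogen. The partner is the same aldehyde in both members: C2 is double-bonded to O8 and carries one hydrogen and a methylene group, which leads through an ether oxygen to a tert-butyl group. Two bonds form: C9-C2 joins the halogen-bearing ketene carbon to the aldehyde carbon, and C6-O8 joins the central ketene carbon to the aldehyde oxygen. C9-C6 drops to a single bond, and C2-O8 drops to a single bond. The changed halogen stands directly on C9, an atom at which a new bond forms. Each product is a beta-lactone, a four-membered ring holding one oxygen. In that ring, O8 links C2 and C6, C6 carries the carbonyl oxygen, C9 carries the halogen and its hydrogen, and C2 carries the ether side chain.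

No structure is optimised anew for the other kind of energy: geometries and harmonic frequencies are those of B3LYP-D3(BJ)/def2-SVP; for either member a barrier is the height above the separated molecules; the level and the medium stay the same throughout: B3LYP-D3(BJ)/def2-SVP, in the gas phase; a gap is called only where it is larger than 1.0 kcal/mol; a free energy here means 298.15 K and an ideal gas at 1 atm for every molecule; the free energy, unlike the electronic energy, counts that two separate molecules give up free motion to reach one saddle point.

The fluoro member's barrier stands at 6.6 kcal/mol and the bromo member's at 13.6 kcal/mol in electronic energy, a gap of 7.0 kcal/mol with the fluoro member as the lower.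

The barriers in free energy are 21.1 kcal/mol for the fluoro member and 27.6 kcal/mol for the bromo member, a gap of 6.5 kcal/mol with the fluoro member as the lower.

The change from electronic energy to free energy moves the fluoro member's barrier by +14.5 kcal/mol and the bromo member's by +14.0 kcal/mol; with its sign, as the bromo member's barrier less the fluoro member's, the gap reads +7.0 kcal/mol and then +6.5 kcal/mol: a move of 0.5 kcal/mol.

Over 461 counted pairs, made of 357 reactions of this class, barriers move by 14.1 kcal/mol in the median, gaps by 0.3 kcal/mol, each taken without its sign; in eight of ten pairs the gap moves by 0.8 kcal/mol at most; 338 of the pairs have a gap that is called in electronic energy: in free energy the order is kept in 325 of these, turned round in none and too close to call in 13; the count takes in this pair too.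

For a further pair of this class, the gap in electronic energy carries over to free energy as it is, within 0.8 kcal/mol in eight cases of ten; a single barrier is another matter: its median move, 14.1 kcal/mol, is at least twice the gap's, 0.3 kcal/mol; the 0.8 kcal/mol comes from the spread of the gaps' moves and says nothing of the error of the harmonic treatment.

Worked on this pair: a move of 0.5 kcal/mol, within the allowance of 0.8 kcal/mol; the pair's order holds: the fluoro member has the lower barrier in electronic energy and in free energy.

How often such an estimate holds was counted on some computed cases of the class; for further cases it may hold less often.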